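I start with what is drawn. The reactant is `CNC(=O)[C@@H:7]([CH:2]=[CH2:4])[O:3][C:5](C)=[CH2:9]`. C7 carries three things: the methylamide carbonyl group, the vinyl group C2 to C4, and the ether oxygen O3. O3 is bonded on its other side to C5, which bears a methyl group and the terminal methylene C9. I trace the chain C4, C2, C7, O3, C5, C9. Six atoms, with a double bond at each end.

Now the product, `CNC(=O)/[CH:7]=[CH:2]\[CH2:4][CH2:9][C:5](C)=[O:3]`. C9-C4 forms. O3-C7 breaks. C5-O3 rises to a double bond and becomes a ketone. C7-C2 rises to a double bond, next to the amide carbonyl. C9-C5 drops to a single bond. C2-C4 drops to a single bond. One bond forms and one bond breaks, in the same step. At the saddle point the reacting atoms form a ring of six atoms, in a boat shape, with the amide carbonyl group s-cis to the forming C7-C2 double bond.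

The saddle point and the minima on both sides were optimised at B3LYP-D3(BJ)/def2-SVP in the gas phase. All other levels are single points on those geometries. I need a convention for energies: barriers are counted from the reactant at its lowest located minimum; unless something else is named they are given in electronic energy, in the gas phase, at B3LYP-D3(BJ)/def2-SVP.

What is open? How far does the barrier differ when I go from the geometry's own level to each of the others? How high is it at each? I take the shifts now, one level at a time.

I begin with the other small basis set: in electronic energy in the gas phase, the change from B3LYP-D3(BJ)/def2-SVP to B3LYP/6-31G(d)//B3LYP-D3(BJ)/def2-SVP moves the barrier, counted from the reactant at its lowest located minimum, by 0.7 kcal/mol, which counts as about the same (this shift includes the effect of dropping the dispersion correction). Then the triple-zeta basis: in electronic energy in the gas phase, the change from B3LYP-D3(BJ)/def2-SVP to B3LYP-D3(BJ)/def2-TZVP//B3LYP-D3(BJ)/def2-SVP moves the barrier, counted from the reactant at its lowest located minimum, by 0.8 kcal/mol, which counts as about the same. I move on through the remaining names. In electronic energy in the gas phase, the change from B3LYP-D3(BJ)/def2-SVP to PBE0-D3(BJ)/def2-TZVP//B3LYP-D3(BJ)/def2-SVP raises the barrier, counted from the reactant at its lowest located minimum, by 3.3 kcal/mol. In electronic energy in the gas phase, the change from B3LYP-D3(BJ)/def2-SVP to M06-2X/6-311+G(d,p)//B3LYP-D3(BJ)/def2-SVP raises the barrier, counted from the reactant at its lowest located minimum, by 7.9 kcal/mol. And for the remaining one, in electronic energy in the gas phase, the change from B3LYP-D3(BJ)/def2-SVP to ωB97X-D/def2-TZVP//B3LYP-D3(BJ)/def2-SVP raises the barrier, counted from the reactant at its lowest located minimum, by 7.0 kcal/mol.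

Now the barriers themselves for this step: with the saddle point and the minima on both sides kept as optimised at B3LYP-D3(BJ)/def2-SVP, the barrier in electronic energy above the reactant at its lowest located minimum in the gas phase comes to 29.0 kcal/mol at B3LYP-D3(BJ)/def2-SVP, 29.7 kcal/mol at B3LYP/6-31G(d), 28.3 kcal/mol at B3LYP-D3(BJ)/def2-TZVP, 36.9 kcal/mol at M06-2X/6-311+G(d,p), 32.3 kcal/mol at PBE0-D3(BJ)/def2-TZVP and 36.0 kcal/mol at ωB97X-D/def2-TZVP.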